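Three bonds have to be made or broken in `CS[C:4](=[S:8])[O:6][C@:7](C)(C(C)=O)[CH3:9]>>CS[C:4]([SH:8])=[O:6].CC(=O)[C:7](C)=[CH2:9]`: H9-S8 forms, while H9-C9 and C7-O6 break. As drawn, from left to right, this step is a Chugaev elimination. The reactant `CS[C:4](=[S:8])[O:6][C:7](C)([CH3:9])C(C)=O` is a dithiocarbonate ester. Its carbon C4 carries a methylthio group, the doubly bonded sulfur S8 and the singly bonded oxygen O6. O6 links C4 to C7, and C7 bears a methyl group, an acetyl group and a second methyl carbon, C9. H9 is one of the three hydrogens on C9. H9 passes from C9 to S8, a sulfur of the same molecule. O6 loses its link to C7 and is then bonded to C4 alone. O6-C4 rises to a double bond, and C4-S8 drops to a single bond. C9-C7 rises to a double bond. The one molecule falls into two. In `CS[C:4](=[O:6])[SH:8]`, C4 carries the methylthio group, the carbonyl oxygen O6 and S8, which now bears the former H9 as a thiol group. The other product, `[CH2:9]=[C:7](C)C(C)=O`, is an enone: C9 is a methylene end double-bonded to C7, and C7 also bears a methyl group and the acetyl group. Each reaction energy is taken between the separate, relaxed molecules of the two sides; the energies are electronic, in the gas phase; the geometries come from B3LYP-D3(BJ)/def2-SVP and stay the same at both levels. The reaction energy of this step is 11.1 kcal/mol at M06-2X/def2-TZVP, 10.5 kcal/mol at ωB97M-V/def2-TZVP, a shift of -0.6 kcal/mol. Among the 148 steps counted for this class, the median shift is -0.8 kcal/mol and eight of ten fall between -1.5 kcal/mol and -0.3 kcal/mol; among those counted, this step lies inside that span. With a further step of this class in hand, the reaction energy at ωB97M-V/def2-TZVP is estimated as the one at M06-2X/def2-TZVP less 0.8 kcal/mol, usually to within 0.7 kcal/mol, as far as that span reaches from the median; the margin tells how well the one level can stand in for the other in this class, not how accurate either is. On this step: 11.1 kcal/mol less 0.8 kcal/mol gives 10.3 kcal/mol, where ωB97M-V/def2-TZVP gives 10.5 kcal/mol, a gap of 0.2 kcal/mol, inside the margin.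

How often such an estimate holds was counted on some computed cases of the class; for further cases it may hold less often.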